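I start with the drawing: `COC(OC)[C:3]1=[CH:8][C:2](=O)[C:6]1(C)C>>COC(OC)[C:3]([CH:8]=[C:2]=O)=[C:6](C)C`. The ring has four atoms. C2 is the carbonyl carbon, and it is joined to C8 and to C6. C6 carries two methyl groups. C3 carries the dimethoxymethyl group and sits next to C6. C8 carries one hydrogen and is doubly bonded to C3. Now I compare the two sides. C2-C6 breaks. C3-C6 rises to a double bond. C8-C3 drops to a single bond. C2-C8 rises to a double bond.

The step drawn here, read from left to right, is an electrocyclic ring opening of a cyclobutenone to a vinylketene.

What should that cost? The forecaster reasoned that leaving the four-membered ring should drive the step. It reasoned that a ketene should still be a high-energy group beside a ring ketone. The forecaster expected the tetrasubstituted alkene to help, and it expected the balance to end mildly uphill. The forecaster argued that the opening should need torsion and, mistakenly, partial loss of the carbonyl pi bond before the new bonds are established; the carbonyl stays a double bond, and it is C8-C3 that loses its pi bond. The two methyl groups on C6 should reduce that barrier somewhat.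

I need real energies now. The level is ωB97M-V/def2-TZVP//B3LYP-D3(BJ)/def2-SVP in the gas phase and the energies are given in electronic energy, unless something else is named; a barrier is counted from the reactant at its lowest located minimum.

For the saddle point, the calculation gives a barrier in electronic energy above the reactant at its lowest located minimum at ωB97M-V/def2-TZVP//B3LYP-D3(BJ)/def2-SVP in the gas phase that comes to 31.8 kcal/mol. The blind forecast of 27.0 kcal/mol for the barrier in electronic energy above the reactant at its lowest located minimum at ωB97M-V/def2-TZVP//B3LYP-D3(BJ)/def2-SVP in the gas phase lies 4.8 kcal/mol under the calculated value.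

I go through the kinds of energy one at a time. With zero-point energy, I have a barrier in electronic energy with zero-point energy above the reactant at its lowest located minimum at ωB97M-V/def2-TZVP//B3LYP-D3(BJ)/def2-SVP in the gas phase that comes to 30.2 kcal/mol. Enthalpy is next, and I note a barrier in enthalpy above the reactant at its lowest located minimum at ωB97M-V/def2-TZVP//B3LYP-D3(BJ)/def2-SVP in the gas phase that comes to 30.1 kcal/mol. The harmonic free energy comes after it, with a barrier in free energy (harmonic, 1 atm) above the reactant at its lowest located minimum at ωB97M-V/def2-TZVP//B3LYP-D3(BJ)/def2-SVP in the gas phase that comes to 30.5 kcal/mol. Treating the low modes differently, I get a barrier in free energy (low modes after Grimme, 1 atm) above the reactant at its lowest located minimum at ωB97M-V/def2-TZVP//B3LYP-D3(BJ)/def2-SVP in the gas phase that comes to 30.4 kcal/mol.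

One choice remains. The standard state is the reference at which a free energy is counted: for dissolved molecules it is a fixed concentration of each, where for a gas it is a fixed pressure. Switching that reference, I find a barrier in free energy (harmonic, 1 M) above the reactant at its lowest located minimum at ωB97M-V/def2-TZVP//B3LYP-D3(BJ)/def2-SVP in the gas phase that comes to 30.5 kcal/mol. The low-mode treatment then has a barrier in free energy (low modes after Grimme, 1 M) above the reactant at its lowest located minimum at ωB97M-V/def2-TZVP//B3LYP-D3(BJ)/def2-SVP in the gas phase that comes to 30.4 kcal/mol.

Now I keep the geometries and change the method. On the geometries optimised at B3LYP-D3(BJ)/def2-SVP, the saddle point's and those of the minima on both sides, the barrier in electronic energy above the reactant at its lowest located minimum in the gas phase comes to 27.6 kcal/mol at B3LYP-D3(BJ)/def2-SVP, 28.5 kcal/mol at B3LYP/6-31G(d), 30.6 kcal/mol at M06-2X/def2-TZVP and 31.8 kcal/mol at ωB97M-V/def2-TZVP.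

I check the shifts one by one. Set against B3LYP-D3(BJ)/def2-SVP, B3LYP/6-31G(d)//B3LYP-D3(BJ)/def2-SVP moves the barrier, counted from the reactant at its lowest located minimum, by 0.8 kcal/mol, which counts as about the same, both in electronic energy in the gas phase. Set against B3LYP-D3(BJ)/def2-SVP, M06-2X/def2-TZVP//B3LYP-D3(BJ)/def2-SVP raises the barrier, counted from the reactant at its lowest located minimum, by 3.0 kcal/mol, both in electronic energy in the gas phase.

Where does the step lead? The path ends with a reaction energy of 0.9 kcal/mol in electronic energy between the minima at the two ends of the path at ωB97M-V/def2-TZVP//B3LYP-D3(BJ)/def2-SVP in the gas phase. The geometry's own method has a reaction energy of -2.6 kcal/mol in electronic energy between the minima at the two ends of the path at B3LYP-D3(BJ)/def2-SVP in the gas phase. The separated molecules show a reaction energy of 0.3 kcal/mol in electronic energy between the separate, relaxed molecules of the two sides at ωB97M-V/def2-TZVP//B3LYP-D3(BJ)/def2-SVP in the gas phase. The blind forecast of 4.0 kcal/mol for the reaction energy in electronic energy between the separate, relaxed molecules of the two sides at ωB97M-V/def2-TZVP//B3LYP-D3(BJ)/def2-SVP in the gas phase lies 3.7 kcal/mol over the calculated value.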